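Look at the drawing first: `c1ccc(-c2cccc[c:2]2[N+:8]#[C-:4])cc1>>c1ccc(-c2cccc[c:2]2[C:4]#[N:8])cc1`. The ring carbon C2 carries the isocyano group through N8, and the ring carbon next to it carries a phenyl group. On the left, N8 bears a formal plus charge and the terminal carbon C4 a formal minus charge. On the right, neither charge is drawn. The carbon-nitrogen triple bond appears on both sides.

As drawn, from left to right, this step is a rearrangement of an isocyanide to a nitrile.

The point of attachment on the ring changes: the C2-N8 bond breaks and the C2-C4 bond forms.

The forecaster pictured C2 sitting over the middle of the triple bond in a tight triangle. It reasoned that the cost should come from that tight triangle and from breaking the strong carbon-nitrogen bond too soon. The forecaster expected the ring to stabilize partial positive character on C2, and that should lower the barrier somewhat against a saturated group. The neighbouring phenyl group should change little. The forecaster concluded that the barrier should lie close to that of a plain aryl isocyanide. For the other end of the step, the forecaster reasoned that the nitrile should gain from a strong carbon-carbon single bond and a favourable charge distribution. The isocyanide should suffer from its separated formal charges and a weaker link to the ring. The forecaster expected the step to run clearly downhill.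

Now for real figures: unless something else is named, an energy here is an electronic energy at ωB97M-V/def2-TZVP on geometries from B3LYP-D3(BJ)/def2-SVP in the gas phase, and a barrier is counted from the reactant at its lowest located minimum.

For the height of the climb, the calculation arrives at a barrier in electronic energy above the reactant at its lowest located minimum at ωB97M-V/def2-TZVP//B3LYP-D3(BJ)/def2-SVP in the gas phase that comes to 37.2 kcal/mol. The blind forecast of 37.0 kcal/mol for the barrier in electronic energy above the reactant at its lowest located minimum at ωB97M-V/def2-TZVP//B3LYP-D3(BJ)/def2-SVP in the gas phase lies 0.2 kcal/mol under the calculated value and counts as a hit.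

Anyone quoting this saddle point has several correct figures to choose from, depending on the level used. The barrier in electronic energy above the reactant at its lowest located minimum in the gas phase, always with the saddle point and the minima on both sides as optimised at B3LYP-D3(BJ)/def2-SVP, comes to 42.2 kcal/mol at B3LYP-D3(BJ)/def2-SVP, 37.5 kcal/mol at M06-2X/6-311+G(d,p), 42.1 kcal/mol at ωB97X-D/def2-SVP, 39.1 kcal/mol at ωB97X-D/def2-TZVP and 37.2 kcal/mol at ωB97M-V/def2-TZVP.

Each figure can also be set beside the one from the level that supplied the geometries. Going from B3LYP-D3(BJ)/def2-SVP to ωB97X-D/def2-SVP//B3LYP-D3(BJ)/def2-SVP, in electronic energy in the gas phase, moves the barrier, counted from the reactant at its lowest located minimum, by 0.1 kcal/mol, which counts as about the same. Next, going from B3LYP-D3(BJ)/def2-SVP to ωB97X-D/def2-TZVP//B3LYP-D3(BJ)/def2-SVP, in electronic energy in the gas phase, lowers the barrier, counted from the reactant at its lowest located minimum, by 3.1 kcal/mol. Then, going from B3LYP-D3(BJ)/def2-SVP to M06-2X/6-311+G(d,p)//B3LYP-D3(BJ)/def2-SVP, in electronic energy in the gas phase, lowers the barrier, counted from the reactant at its lowest located minimum, by 4.7 kcal/mol.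

A synthetic chemist also asks about the solvent. Going from the gas phase to a conductor-like polarizable continuum model of acetonitrile at B3LYP-D3(BJ)/def2-SVP, in electronic energy, moves the barrier, counted from the reactant at its lowest located minimum, by 0.4 kcal/mol, which counts as about the same, and going from the gas phase to the SMD (solvation model based on density) continuum model of acetonitrile at B3LYP-D3(BJ)/def2-SVP, in electronic energy, moves the barrier, counted from the reactant at its lowest located minimum, by 0.1 kcal/mol, which counts as about the same. Going from the gas phase to a conductor-like polarizable continuum model of toluene at B3LYP-D3(BJ)/def2-SVP, in electronic energy, moves the barrier, counted from the reactant at its lowest located minimum, by 0.3 kcal/mol, which counts as about the same, and going from the gas phase to the SMD (solvation model based on density) continuum model of toluene at B3LYP-D3(BJ)/def2-SVP, in electronic energy, moves the barrier, counted from the reactant at its lowest located minimum, by 0.1 kcal/mol, which counts as about the same.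

That leaves the nitrile side of the step. The calculation reports a reaction energy in electronic energy between the minima at the two ends of the path at ωB97M-V/def2-TZVP//B3LYP-D3(BJ)/def2-SVP in the gas phase that comes to -20.0 kcal/mol. Beside it stands a reaction energy in electronic energy between the minima at the two ends of the path at B3LYP-D3(BJ)/def2-SVP in the gas phase that comes to -19.4 kcal/mol. Next comes a reaction energy in electronic energy between the separate, relaxed molecules of the two sides at ωB97M-V/def2-TZVP//B3LYP-D3(BJ)/def2-SVP in the gas phase that comes to -20.1 kcal/mol. As for where the step lands, the blind forecast of -24.0 kcal/mol for the reaction energy in electronic energy between the separate, relaxed molecules of the two sides at ωB97M-V/def2-TZVP//B3LYP-D3(BJ)/def2-SVP in the gas phase lies 3.9 kcal/mol under the calculated value.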